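`CC(=O)c1ccc([C@H:8]2[CH:6]=[CH:1][CH2:9][O:3][S@@:4]2=O)cc1>>CC(=O)c1ccc(/[CH:8]=[CH:6]/[CH:1]=[CH2:9])cc1.O=[S:4]=[O:3]`

`C[Si](C)(C)C[C@@H:8]1[CH:6]=[CH:1][CH2:9][O:3][S@:4]1=O>>C[Si](C)(C)C/[CH:8]=[CH:6]/[CH:1]=[CH2:9].O=[S:4]=[O:3]`

Read from left to right, both reactions drawn here are of one class: each is a retro-hetero-Diels-Alder loss of sulfur dioxide from a sultine to a diene.

The single change between the two structures is the group on C8. The 4-acetylphenyl member carries a benzene ring bonded to C8 through one ring carbon, with an acetyl group para to that carbon. The (trimethylsilyl)methyl member carries a methylene carbon bonded to C8 and to a silicon atom that bears three methyl groups. Each reactant is a six-membered ring of C8, C6, C1, C9, O3 and S4. C6 and C1 are joined by a double bond, C9 is a methylene carbon bonded to O3, and S4 bears O3, C8 and a doubly bonded exocyclic oxygen. C8 bears one hydrogen besides the varied group.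

In both reactions two bonds of the ring break, C8-S4 and C9-O3, and no new bond forms between separate atoms. C6-C1 drops to a single bond, C8-C6 rises to a double bond, C1-C9 rises to a double bond, and O3-S4 rises to a double bond. The varied group stands directly on C8, an atom at which a bond breaks. Each reaction gives two products: sulfur dioxide, made of S4, O3 and the exocyclic oxygen, and a diene with the chain C8, C6, C1, C9, which has the varied group on C8 at one terminus and a methylene end at C9.

Gaps of 1.0 kcal/mol or less are left uncalled; no structure is optimised anew in the solvent model: the geometries are the gas-phase ones; electronic energy and the level B3LYP-D3(BJ)/def2-SVP apply to every barrier here; either member's barrier starts from the reactant at its lowest located minimum.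

In the gas phase the calculation gives 17.3 kcal/mol for the 4-acetylphenyl member and 19.2 kcal/mol for the (trimethylsilyl)methyl member: the 4-acetylphenyl member has the lower barrier, by 1.9 kcal/mol.

In a conductor-like polarizable continuum model of acetonitrile, the 4-acetylphenyl member has a barrier of 17.8 kcal/mol and the (trimethylsilyl)methyl member one of 18.9 kcal/mol; the gap is 1.1 kcal/mol, and the lower barrier is the 4-acetylphenyl member's.

Between the gas phase and the conductor-like model of acetonitrile the two barriers move by +0.5 kcal/mol (the 4-acetylphenyl member) and -0.3 kcal/mol (the (trimethylsilyl)methyl member): the gap (the (trimethylsilyl)methyl member's barrier less the 4-acetylphenyl member's) goes from +1.9 kcal/mol to +1.1 kcal/mol and so moves by 0.8 kcal/mol.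

Among 240 counted pairs that 221 reactions of the class form, a barrier's move has a median size of 0.5 kcal/mol, a gap's move one of 0.3 kcal/mol, and eight of ten gaps move by no more than 0.7 kcal/mol; among the 117 pairs with a called gap in the gas phase the order is the same in the conductor-like model of acetonitrile for 109, the other way round for none and too close to call for 8; this pair is among those counted.

Where a further pair of the class comes in, the gap in the gas phase stands for the gap in the conductor-like model of acetonitrile, give or take 0.7 kcal/mol in eight cases of ten; the barriers themselves move somewhat further: 0.5 kcal/mol in the median against 0.3 kcal/mol, less than twice as far; what is counted is what the change of medium does to a pair's gap, not the error of the continuum model.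

For this pair the gap's move is 0.8 kcal/mol: beyond the 0.7 kcal/mol that covers eight cases of ten; the order of the two holds, with the 4-acetylphenyl member the lower in the gas phase as in the conductor-like model of acetonitrile.

How often such an estimate holds was counted on some computed cases of the class; for further cases it may hold less often.

On the same geometries the more reliable ωB97M-V/def2-TZVP gives gas-phase barriers of 25.4 kcal/mol for the 4-acetylphenyl member and 24.8 kcal/mol for the (trimethylsilyl)methyl member. By those values the two barriers are too close to rank. In acetonitrile, by the same solvent shifts as above, they become 25.9 kcal/mol for the 4-acetylphenyl member and 24.5 kcal/mol for the (trimethylsilyl)methyl member, so there the (trimethylsilyl)methyl member has the lower barrier, the reverse of the order found above.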